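Let us look at what surrounds the reacting atoms in `[c:4]1c(c(O)cc(C2CCCCC2)c1OC[CH:1]=[CH2:5])C1CCCCC1>>c1(cc(C2CCCCC2)c2OC[CH:1][CH2:5][c:4]2c1C1CCCCC1)O`. C4 is a ring carbon drawn as a radical, and it carries no hydrogen. One ring neighbour of C4 bears a cyclohexyl group, and the other bears the ether oxygen of the allyl chain. That chain runs through a methylene to C1, which is double-bonded to the terminal carbon C5. A second cyclohexyl group and a hydroxyl group sit elsewhere on the ring. We need one new bond, C5-C4, and C5-C1 turns into a single bond. On the right, the unpaired electron sits on C1.

This is a six-membered ring closure by an aryl radical onto an allyl group.

The forecaster reasoned that the unpaired electron of an aryl radical would sit in an orbital with substantial s character, so it expected a very reactive centre. It argued that trading a pi bond for a strong carbon-carbon bond should keep the intrinsic barrier small. The forecaster thought the short tether would make the approach of C4 to C5 harder. It also expected the neighbouring cyclohexyl group to raise the barrier slightly. Freezing the allyl rotors should cost entropy and add to the free energy. The forecaster concluded that the transition state should be early, with the forming C5-C4 bond long.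

Now for the calculation: barriers count from the minimum at the start of the path, as gas-phase free energy (298 K and 1 atm, low modes after Grimme). The source of energies and structures is a neural network potential, OrbMol v2.

We want the geometry of the new bond, and the calculation shows C5-C4 of length 2.32 Å at the transition state, with C5-C1 measuring 1.34 Å at the saddle point beside it. The guess of 2.27 Å for C5-C4 was 0.05 Å too short. The alkene carbons give us C5-C1 at 1.32 Å at the start of the path and C5-C1 at 1.49 Å at the path's product end, and the new bond gives C5-C4 at 1.52 Å in the path's last minimum.

How high is the climb? We find a 10.9 kcal/mol barrier. The blind forecast of 9.0 kcal/mol for the barrier proved 1.9 kcal/mol too low. And where does the step finish? We arrive at a reaction energy of -30.6 kcal/mol between the minima at either end. The barrier is that of a single initial conformer. The potential imitates ωB97M-V with def2-TZVPD.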